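`O=[C:9]1[CH2:6][CH:7]=[C:2](c2ccc(F)cc2)[CH2:4][O:3]1`

The reacting atoms of the left-hand structure carry a carbonyl oxygen on C9 and a fluorophenyl group on C2, its fluorine para to the point of attachment: `O=[C:9]1[CH2:6][CH:7]=[C:2](c2ccc(F)cc2)[CH2:4][O:3]1>>O=[C:9]=[O:3].Fc1ccc([C:2]([CH:7]=[CH2:6])=[CH2:4])cc1`. As drawn, from left to right, this step is a retro-hetero-Diels-Alder loss of carbon dioxide from a 3,6-dihydro-2-pyranone to a diene. The left side is a single molecule, `O=[C:9]1[CH2:6][CH:7]=[C:2](c2ccc(F)cc2)[CH2:4][O:3]1`, a six-membered ring of five carbons and one oxygen. It is a cyclic ester, with C9 as the ester carbon and O3 as the ring oxygen of the ester. C6 and C4 are ring methylene carbons with two hydrogens each, C7 carries one hydrogen, and the ring's double bond joins C7 and C2. The right side is two molecules. One is `O=[C:9]=[O:3]`, carbon dioxide, made up of C9, O3 and the carbonyl oxygen. The other is the diene `[CH2:6]=[CH:7][C:2](=[CH2:4])c1ccc(F)cc1`, a four-carbon chain running C6, C7, C2, C4, with the methylene carbons C6 and C4 at its ends. Two bonds break: C6-C9, between the carbonyl carbon and one methylene carbon, and C4-O3, between the other methylene carbon and the ring oxygen. No atom pair that stood apart on the left is joined on the right. What is new on the product side lies in bonds already present: C6-C7 rises to a double bond, C2-C4 rises to a double bond and O3-C9 rises to a double bond, while C7-C2 drops to a single bond. Both reaction energies are taken between the separate, relaxed molecules of the two sides, the reactant side's energy being taken off the product side's; the class is one in which one molecule becomes two; the level is B3LYP-D3(BJ)/def2-SVP in the gas phase, for geometries and harmonic frequencies too. This step's reaction energy: 3.2 kcal/mol in electronic energy, -0.5 kcal/mol with zero-point energy; the correction is -3.7 kcal/mol. Splitting one molecule into two turns some vibrations into free motion; each vibration holds zero-point energy even at absolute zero, and the product side carries less of that energy. Whatever the class, over 8,144 computed steps in which one molecule becomes two, the largest with 24 non-hydrogen atoms, the median of the corrections is -3.8 kcal/mol and four in five fall between -5.0 kcal/mol and -2.4 kcal/mol; for a step whose class is not counted, that gives: electronic reaction energy less 3.8 kcal/mol, margin 1.4 kcal/mol. Within the class, over 492 counted steps, the correction has its median at -3.6 kcal/mol; -3.9 kcal/mol to -3.3 kcal/mol holds four of five; this step's own correction lies inside that range. To estimate the reaction energy with zero-point energy of a further step of this class, take 3.6 kcal/mol off its electronic reaction energy and allow 0.3 kcal/mol, as far as that range reaches from the median; what the margin covers is the correction's spread, not the error of a reaction energy. For this step the coarser estimate is -0.6 kcal/mol, the computed value -0.5 kcal/mol: 0.1 kcal/mol away, inside the coarser rule's margin of 1.4 kcal/mol. With the class known, 3.2 kcal/mol less 3.6 kcal/mol comes to -0.4 kcal/mol, which leaves 0.1 kcal/mol to the computed -0.5 kcal/mol, inside the class's margin of 0.3 kcal/mol; the two estimates are equally close.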